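`C[C:6](=[CH2:7])[C:9](F)=[CH2:5].COC(=O)OC[CH:4]=[O:3]`

Two aldehydes add to one and the same diene, `C[C:6](=[CH2:7])[C:9](F)=[CH2:5]`, which carries a fluorine on C9 and a methyl group on C6, while its ends C5 and C7 are bare methylene carbons. The aldehyde carbon C4 bears a hydrogen and a methylene carbon, and that methylene carbon holds the one group that differs: a methoxycarbonyloxy group in `COC(=O)OC[CH:4]=[O:3]` and a fluorine in `FC[CH:4]=[O:3]`. The varied group sits on no atom that gains a bond; it stands one carbon away from C4. The reaction as drawn for the methoxycarbonyloxy member is `C[C:6](=[CH2:7])[C:9](F)=[CH2:5].COC(=O)OC[CH:4]=[O:3]>>COC(=O)OC[C@H:4]1[CH2:7][C:6](C)=[C:9](F)[CH2:5][O:3]1`. In it C7-C4 and C5-O3 form, and the drawn product holds a six-membered ring. C6-C9 rises to a double bond, while C7-C6, C9-C5 and C4-O3 each drop to a single bond. The fluoro member makes the same bonds at the same atoms.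

The forecaster reasoned that a carbonyl would react faster the lower its empty orbital lay. Fluorine should draw electron density out of the aldehyde more strongly than the oxygen of the methoxycarbonyloxy group. The fluoro member should then have the more activated carbonyl. The forecaster expected that member to have the lower barrier, and it put a size on the gap in advance.

Unless something else is named, barriers are counted from the separated molecules and given in electronic energy, in the gas phase, at ωB97M-V/def2-TZVP//B3LYP-D3(BJ)/def2-SVP. The members are compared by their exo transition states, and the endo ones are left out. The blind forecast that the fluoro member would have the lower barrier holds: the barrier in electronic energy above the separated molecules at ωB97M-V/def2-TZVP//B3LYP-D3(BJ)/def2-SVP in the gas phase for the fluoro member, 25.6 kcal/mol, is lower than that for the methoxycarbonyloxy member, 26.7 kcal/mol. For the size of the difference, the blind forecast of 1.5 kcal/mol for the gap by which the fluoro member would lie below the other, both barriers taken in electronic energy above the separated molecules at ωB97M-V/def2-TZVP//B3LYP-D3(BJ)/def2-SVP in the gas phase, came out 0.4 kcal/mol too large, which counts as a hit. Between the two members, the barrier in electronic energy above the separated molecules at ωB97M-V/def2-TZVP//B3LYP-D3(BJ)/def2-SVP in the gas phase of the methoxycarbonyloxy member lies 1.1 kcal/mol above that of the fluoro member.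

By bond order is meant the Wiberg bond order in the IAO basis, by charge the IAO charge, at B3LYP-D3(BJ)/def2-SVP. The substituted methylene carbon stands beside C4. The bond to ask about then is C7-C4, the one formed at C4, and beside it C5-O3. At the transition state of the fluoro member, C7-C4 is further along than C5-O3. The two members are about the same in the mean share of their change in bond order that the two forming bonds have made, the charge on C7, the charge on C5, the charge on C4 and the charge on O3, all at the transition state. On how evenly the two forming bonds change, the synchronicity at the transition state of the fluoro member, 0.77, is smaller than that at the transition state of the methoxycarbonyloxy member, 0.84. As to position on the path, the transition state is central in both members. At the end of the step, with the ring closed, the reaction energy in electronic energy between the separate, relaxed molecules of the two sides at ωB97M-V/def2-TZVP//B3LYP-D3(BJ)/def2-SVP in the gas phase for the fluoro member, -29.1 kcal/mol, is lower than that for the methoxycarbonyloxy member, -27.7 kcal/mol. The same two transition states also carry a second pair of energies: the barrier in electronic energy above the separated molecules at B3LYP-D3(BJ)/def2-SVP in the gas phase for the fluoro member, 19.2 kcal/mol, is lower than that for the methoxycarbonyloxy member, 20.4 kcal/mol.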